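`CC(C)(c1ccco1)[C:8]#[CH:9].C[BH:3]C>>CC(C)(c1ccco1)[C:8](=[CH2:9])[B:3](C)C`

`CC(C)(F)[C:8]#[CH:9].C[BH:3]C>>CC(C)(F)[C:8](=[CH2:9])[B:3](C)C`

One class holds both reactions shown: taken from left to right as drawn, either one is a hydroboration of an alkyne by a free monomeric borane, boron and hydrogen adding to one side over four centres.

A single group separates the two drawings: the 2-furyl member bears a five-membered oxygen ring, attached through the ring carbon next to the oxygen, at the position where the fluoro member bears one fluorine atom. On the left-hand side of each reaction stand two molecules. One is an alkyne with a triple bond between C8 and C9, and C9 ends the chain with its one hydrogen. The other is dimethylborane, in which B3 carries two methyl groups and H3. On the right-hand side of each reaction stands one molecule, an alkene with B3 on C8 and a methylene end at C9. In both reactions, C8-B3 and C9-H3 are new bonds on the right-hand side, B3-H3 is lost, and C8-C9, triple on the left-hand side, is drawn double on the right-hand side. The changed group stands on the carbon bonded to C8, a carbon that also carries two methyl groups in both members. One atom lies between the group and C8 on both sides of each reaction.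

Reaction energies are ranked with their signs, the more negative being the lower, and not ranked at 1.0 kcal/mol or less apart; neither the kind of energy nor the level changes: each number is an electronic reaction energy at B3LYP-D3(BJ)/def2-SVP; reactants and products keep their gas-phase structures, and the solvent model is applied to these in a single-point calculation; for both members the reaction energy is taken between the separate, relaxed molecules of the two sides, right-hand side less left-hand side.

In the gas phase, -51.7 kcal/mol is computed as the reaction energy of the 2-furyl member, -54.9 kcal/mol as that of the fluoro member: the fluoro member is lower in reaction energy by 3.2 kcal/mol.

Taken in a conductor-like polarizable continuum model of acetonitrile, the reaction energy is -50.2 kcal/mol in the 2-furyl member's case and -52.9 kcal/mol in the fluoro member's; the difference comes to 2.7 kcal/mol, and the lower value belongs to the fluoro member.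

Subtracting the 2-furyl member's reaction energy from the fluoro member's gives the energy of a formal exchange: the fluoro member's reaction forwards, the 2-furyl member's backwards.

The step from the gas phase to the conductor-like model of acetonitrile changes the reaction energy of the 2-furyl member by +1.5 kcal/mol and that of the fluoro member by +2.0 kcal/mol: the difference goes from -3.2 kcal/mol to -2.7 kcal/mol, a change of 0.5 kcal/mol.

For 90 counted pairs from 68 reactions of the class, signs aside, the median is 2.0 kcal/mol for a reaction energy's shift and 0.3 kcal/mol for a difference's change, and 0.6 kcal/mol bounds the change in eight pairs out of ten; 57 pairs can be ranked in the gas phase, and in the conductor-like model of acetonitrile the ranking is unchanged in 54, reversed in none and lost, as too close, in 3; this pair is one of the pairs counted for the class.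

If a further pair from the class is to be judged, carry the difference in the gas phase over unchanged; eight times out of ten the difference in the conductor-like model of acetonitrile lies within 0.6 kcal/mol of that; of the 57 ranked pairs the ranking survives in 54; one reaction energy alone shifts by 2.0 kcal/mol in the median, at least double the 0.3 kcal/mol of a difference; what is measured is the change of medium, not the error of the continuum model.

Held against that rule, this pair's difference changes by 0.5 kcal/mol, within the rule's 0.6 kcal/mol; the ranking is the same both times: the fluoro member lies lower in the gas phase and in the conductor-like model of acetonitrile.

How often such an estimate holds was counted on some computed cases of the class; for further cases it may hold less often.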